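Question: how high is the barrier of the step below, and how does that number change with the method used to compute it?

The bonds to break in `O=C(C(F)(F)F)[C:4]1=[C:2](C(F)(F)F)[C@H:5]2CC[C@@H:9]1[C:8]2=[O:6]>>[O+:6]#[C-:8].O=C(C(F)(F)F)[C:4]1=[CH:9]CC[CH:5]=[C:2]1C(F)(F)F` are C9-C8 and C5-C8, and the drawing shows no new bond between atoms that were apart. C8 is the carbonyl carbon: it is bonded to O6 and to the bridgehead carbons C5 and C9, and it forms a one-atom bridge in the bicyclic reactant `[O:6]=[C:8]1[C@H:9]2CC[C@@H:5]1[C:2](C(F)(F)F)=[C:4]2C(=O)C(F)(F)F`. C2 carries a trifluoromethyl group, C4 carries a trifluoroacetyl group, and the two are joined by a drawn double bond. Once both bonds to C8 are broken, C8 and O6 leave as `[C-]#[O+]`, and the remainder is `O=C([C:4]1=[CH:9]CC[CH:5]=[C:2]1C(F)(F)F)C(F)(F)F`. That product has a ring of six carbon atoms with two double bonds in it. C4-C2 drops to a single bond, C9-C4 and C2-C5 each rise to a double bond, and C8-O6 rises to a triple bond. The step drawn here, read from left to right, is a cheletropic loss of carbon monoxide from a cyclic ketone to a diene.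

How high does the saddle point of this step stand above the reactant? How far does that figure move when the geometries stay and the energy method changes? Does a surrounding continuum move it? And where does the step end?

Any answer needs a stated convention: the level is ωB97M-V/def2-TZVP//B3LYP-D3(BJ)/def2-SVP in the gas phase, the energies are given in electronic energy and a barrier is counted from the reactant at its lowest located minimum, unless something else is named. This step then faces a barrier of 34.5 kcal/mol at ωB97M-V/def2-TZVP//B3LYP-D3(BJ)/def2-SVP in the gas phase, in electronic energy, above the reactant at its lowest located minimum.

That figure belongs to one method on fixed structures, and the same structures can be passed to other methods. Keeping the structures of the saddle point and of the minima on both sides as B3LYP-D3(BJ)/def2-SVP gave them, the barrier in electronic energy above the reactant at its lowest located minimum in the gas phase is 31.8 kcal/mol at B3LYP-D3(BJ)/def2-SVP, 38.5 kcal/mol at PBE0-D3(BJ)/def2-SVP, 37.0 kcal/mol at ωB97X-D/6-311+G(d,p), 39.8 kcal/mol at ωB97X-D/def2-SVP and 34.5 kcal/mol at ωB97M-V/def2-TZVP. Several of these can also be read as a shift from the method that produced the geometries. With B3LYP-D3(BJ)/def2-SVP as the reference, PBE0-D3(BJ)/def2-SVP//B3LYP-D3(BJ)/def2-SVP gives a barrier, counted from the reactant at its lowest located minimum, that is 6.7 kcal/mol higher, in electronic energy in the gas phase. The same reference serves twice more. With B3LYP-D3(BJ)/def2-SVP as the reference, ωB97X-D/6-311+G(d,p)//B3LYP-D3(BJ)/def2-SVP gives a barrier, counted from the reactant at its lowest located minimum, that is 5.2 kcal/mol higher, in electronic energy in the gas phase. With B3LYP-D3(BJ)/def2-SVP as the reference, ωB97X-D/def2-SVP//B3LYP-D3(BJ)/def2-SVP gives a barrier, counted from the reactant at its lowest located minimum, that is 8.0 kcal/mol higher, in electronic energy in the gas phase.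

Two solvents remain, each treated with two continuum models. The first solvent enters through both models. Going from the gas phase to a conductor-like polarizable continuum model of toluene at B3LYP-D3(BJ)/def2-SVP, in electronic energy, moves the barrier, counted from the reactant at its lowest located minimum, by 0.2 kcal/mol: the two values count as about the same. Going from the gas phase to the SMD (solvation model based on density) continuum model of toluene at B3LYP-D3(BJ)/def2-SVP, in electronic energy, raises the barrier, counted from the reactant at its lowest located minimum, by 1.1 kcal/mol. The second solvent enters in the same way. Going from the gas phase to a conductor-like polarizable continuum model of acetonitrile at B3LYP-D3(BJ)/def2-SVP, in electronic energy, moves the barrier, counted from the reactant at its lowest located minimum, by 0.1 kcal/mol: the two values count as about the same. Going from the gas phase to the SMD (solvation model based on density) continuum model of acetonitrile at B3LYP-D3(BJ)/def2-SVP, in electronic energy, raises the barrier, counted from the reactant at its lowest located minimum, by 1.2 kcal/mol.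

Where does the step lead? The path ends with a 6.1 kcal/mol reaction energy at B3LYP-D3(BJ)/def2-SVP in the gas phase, in electronic energy, between the minima at the two ends of the path. The same path carries a 3.7 kcal/mol reaction energy at ωB97M-V/def2-TZVP//B3LYP-D3(BJ)/def2-SVP in the gas phase, in electronic energy, between the minima at the two ends of the path.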